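In `[CH2:4]=[N+:1]=[N-:9].C/[CH:3]=[N:6]/c1ccc(F)cc1>>C[C@@H:3]1[CH2:4][N:1]=[N:9][N:6]1c1ccc(F)cc1`, the carbon C4 of the diazo compound bears two hydrogens and no other group, the imine carbon C3 bears a methyl group and one hydrogen, and the imine nitrogen N6 bears a para-fluorophenyl group. As drawn, from left to right, this step is a 1,3-dipolar cycloaddition of a diazo compound to an imine. The diazo compound is diazomethane, a chain of three heavy atoms in the order C4, N1, N9, drawn with a positive formal charge on the middle atom N1 and a negative formal charge on the terminal atom N9. The imine is the one from acetaldehyde and para-fluoroaniline, with a carbon-nitrogen double bond between C3 and N6. The fluorine stands on the aryl ring, para to the ring carbon bonded to N6. No bond within the methyl group or the aryl ring changes.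

Two bonds form, and each joins one end of the chain to one atom of the imine. C4-C3 forms between the two carbons, and N9-N6 forms between the terminal nitrogen and the imine nitrogen. C4-N1 drops to a single bond, and C3-N6 drops to a single bond. N1-N9 is drawn as a double bond on both sides of the arrow. No bond breaks. The product carries no formal charge and holds a new ring of five atoms: C3, C4, N1, N9 and N6. In this ring C3 bears the methyl group and one hydrogen and is a stereocentre, drawn with one configuration. C4 is a methylene group between C3 and N1. N6 bears the para-fluorophenyl group and is bonded to C3 and N9.

Geometries from B3LYP-D3(BJ)/def2-SVP; on them electronic energies in the gas phase, barriers from the separated molecules. This step's barrier reads 13.9 kcal/mol at B3LYP-D3(BJ)/def2-SVP and 17.2 kcal/mol at ωB97M-V/def2-TZVP, a move by +3.3 kcal/mol. Its class, 54 steps computed alike, has a median of +3.2 kcal/mol for that change, with eight of ten from +2.0 kcal/mol to +4.2 kcal/mol: this step lies inside that span. For a next step of this class computed alike: add the class's median to the barrier at B3LYP-D3(BJ)/def2-SVP and allow for 1.2 kcal/mol: in eight of ten or more of these steps the sum lay that near the barrier at ωB97M-V/def2-TZVP. On this step itself 13.9 kcal/mol with the median added gives 17.1 kcal/mol, 0.1 kcal/mol from the 17.2 kcal/mol at ωB97M-V/def2-TZVP: within that allowance; with nothing added the two barriers lie 3.3 kcal/mol apart; this step is itself among the 54 steps counted.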